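Of the two ways this alkyne can join this nitrone, which has the lower barrier, and by how much?

Begin with the drawing, and leave energies aside for now. In `CC/[N+:2]([O-:9])=[CH:4]/c1ccccc1` the carbon C4 carries a phenyl ring and one hydrogen, and a double bond ties it to N2. N2 carries the ethyl group and a formal positive charge, and its other neighbour, O9, carries a formal negative charge. So this molecule offers two reacting ends, C4 and O9, with N2 between them. In `FC(F)(F)[C:6]#[CH:1]` a triple bond joins C1, which holds the hydrogen, to C6, which holds the trifluoromethyl group. This molecule offers two reacting ends as well, and they are not alike.

Now the fork. The two ends of one molecule can meet the two ends of the other in two ways, and each way closes a ring of five atoms. On the substituted carbon at carbon path C4-C6 forms and O9-C1 forms: `CC/[N+:2]([O-:9])=[CH:4]/c1ccccc1.FC(F)(F)[C:6]#[CH:1]>>CC[N:2]1[O:9][CH:1]=[C:6](C(F)(F)F)[C@H:4]1c1ccccc1`. There the trifluoromethyl group ends up on the ring carbon next to C4, the carbon with the phenyl ring. On the substituted carbon at oxygen path C4-C1 forms and O9-C6 forms, and the product is `CC[N:2]1[O:9][C:6](C(F)(F)F)=[CH:1][C@@H:4]1c1ccccc1`. There the trifluoromethyl group ends up on the ring carbon bonded to O9. On both paths C4-N2 drops to a single bond, and C1 and C6 are joined by a double bond in the product.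

What could be said from the structures alone? The forecaster reasoned that the trifluoromethyl group would leave the alkyne poor in electrons. It reasoned that the main orbital contact would run from the filled orbital of the nitrone to the empty orbital of the alkyne. That filled orbital should have its largest lobe on O9, and the empty one should lean toward C1. Matching large lobe to large lobe should then put O9 onto C1 and C4 onto C6. The forecaster thought that the opposite orbital pairing would point the same way. It thought that placing the trifluoromethyl group beside the phenyl-bearing carbon would pull the other way. The forecaster expected that the substituted carbon at carbon path would have the lower barrier, and it judged that the margin would be modest.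

Unless the sentence names something else, read every energy as electronic energy at ωB97M-V/def2-TZVP on geometries from B3LYP-D3(BJ)/def2-SVP in the gas phase and every barrier as measured from the separated molecules. On the order of the two barriers, the blind forecast that the substituted carbon at carbon path would have the lower barrier holds: the barrier in electronic energy above the separated molecules at ωB97M-V/def2-TZVP//B3LYP-D3(BJ)/def2-SVP in the gas phase on the substituted carbon at carbon path, 10.4 kcal/mol, is lower than that on the substituted carbon at oxygen path, 11.8 kcal/mol. The blind forecast of 1.5 kcal/mol for the gap by which the substituted carbon at carbon path would lie below the other, both barriers taken in electronic energy above the separated molecules at ωB97M-V/def2-TZVP//B3LYP-D3(BJ)/def2-SVP in the gas phase, came out 0.1 kcal/mol too large, which counts as a hit.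

Those barriers belong to two saddle points, and each deserves a patient look. On both paths the reacting atoms form a ring of five atoms there. As the gauge of how far a bond has come, bond orders are Wiberg bond orders in the IAO basis, at B3LYP-D3(BJ)/def2-SVP. One saddle point shows 2.27 Å for C4-C6 and 1.97 Å for O9-C1 at the transition state of the substituted carbon at carbon path, and the optimised structure carries a synchronicity of 0.92 at the transition state of the substituted carbon at carbon path. The other saddle point shows 2.19 Å for C4-C1 and 2.01 Å for O9-C6 at the transition state of the substituted carbon at oxygen path, and its optimised structure carries a synchronicity of 0.97 at the transition state of the substituted carbon at oxygen path.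

Now back to your question. The substituted carbon at carbon path is favoured over the substituted carbon at oxygen path, of the paths computed, and the barrier in electronic energy above the separated molecules at ωB97M-V/def2-TZVP//B3LYP-D3(BJ)/def2-SVP in the gas phase of the substituted carbon at oxygen path lies 1.4 kcal/mol above that of the substituted carbon at carbon path.

How do the two saddle points compare? Take their place on the path to begin with: the transition state is early in both paths. Then take the progress of the new bonds: the mean share of their change in bond order that the two forming bonds have made at the transition state of the substituted carbon at carbon path, 32%, and that at the transition state of the substituted carbon at oxygen path, 33%, are about the same. Beyond the saddle points lie the ring products, and the reaction energy in electronic energy between the separate, relaxed molecules of the two sides at ωB97M-V/def2-TZVP//B3LYP-D3(BJ)/def2-SVP in the gas phase on the substituted carbon at oxygen path, -50.2 kcal/mol, is higher than that on the substituted carbon at carbon path, -52.8 kcal/mol. Seen from the method that supplied the geometries, the barrier in electronic energy above the separated molecules at B3LYP-D3(BJ)/def2-SVP in the gas phase on the substituted carbon at carbon path, 5.5 kcal/mol, is lower than that on the substituted carbon at oxygen path, 7.3 kcal/mol.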